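`CC[C:2]#[N+:9][O-:3].C[CH:4]=[S:8]`

A single group separates these two reactions: the substituent on C2 is an ethyl group in one member and a cyano group in the other. The ethyl member is drawn as `CC[C:2]#[N+:9][O-:3].C[CH:4]=[S:8]>>CC[C:2]1=[N:9][O:3][C@H:4](C)[S:8]1`, and the cyano member as `N#C[C:2]#[N+:9][O-:3].C[CH:4]=[S:8]>>C[C@@H:4]1[O:3][N:9]=[C:2](C#N)[S:8]1`. The molecules that carry the group are `CC[C:2]#[N+:9][O-:3]` and `N#C[C:2]#[N+:9][O-:3]`, and both meet the same partner, `C[CH:4]=[S:8]`. In both members two bonds form, C2-S8 and O3-C4, and the atoms C2, N9, O3, C4 and S8 close a ring of five atoms in the product. S8-C4 drops to a single bond, and C2-N9 drops from a triple to a double bond. The varied group stands directly on C2, one of the atoms that takes up a new bond, while O3 lies two bonds from C2, through N9.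

Three questions stand open. How high is the barrier in each member? How far has each new bond come at the transition state, and how is charge spread over the reacting atoms? And where does each step end?

The energies enter here, and what follows is electronic energy at ωB97M-V/def2-TZVP on geometries from B3LYP-D3(BJ)/def2-SVP in the gas phase, with each barrier counted from the separated molecules, wherever nothing else is named. Between the two members, going from the cyano member to the ethyl member lowers the barrier in electronic energy above the separated molecules at ωB97M-V/def2-TZVP//B3LYP-D3(BJ)/def2-SVP in the gas phase by 4.0 kcal/mol, from 5.8 kcal/mol to 1.8 kcal/mol.

Each transition state comes next, and with it the bond orders and charges: by bond order is meant the Wiberg bond order in the IAO basis, by charge the IAO charge, at B3LYP-D3(BJ)/def2-SVP. The changed group stands on C2, and the inquiry opens at C2-S8: how far has this bond come in each member, and how far has O3-C4? The transition state is early in both members. Set side by side, the two members are about the same in the share of its change in bond order that C2-S8 has made, the share of its change in bond order that O3-C4 has made and the charge on C4, all at the transition state. Within one member, the calculation adds that at the transition state of the ethyl member, O3-C4 and C2-S8 are about equally far along.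

The charges at the two ends of C2-S8 are the next thing to look at. At the carbon end, the charge on C2 at the transition state of the ethyl member, 0.06 e, is more positive than that at the transition state of the cyano member, -0.01 e. At the sulfur end, the charge on S8 at the transition state of the cyano member, -0.01 e, is more positive than that at the transition state of the ethyl member, -0.11 e.

The step ends in the ring `CCC1=NO[C@H](C)S1` for the ethyl member and in `C[C@@H]1ON=C(C#N)S1` for the cyano member. Where does each of these lie in energy? The reaction energy in electronic energy between the separate, relaxed molecules of the two sides at ωB97M-V/def2-TZVP//B3LYP-D3(BJ)/def2-SVP in the gas phase for the cyano member, -49.2 kcal/mol, and that for the ethyl member, -49.1 kcal/mol, are about the same. A second pair of barriers can be set beside the first: the barrier in electronic energy above the separated molecules at B3LYP-D3(BJ)/def2-SVP in the gas phase for the cyano member, 3.0 kcal/mol, is higher than that for the ethyl member, -1.6 kcal/mol.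

One reacting atom remains, O3, where the new O3-C4 bond forms. In the computed saddle points, the charge on O3 at the transition state of the cyano member, -0.26 e, is more positive than that at the transition state of the ethyl member, -0.32 e. Does the charge on O3 go along with the barrier here?

In this pair the lower barrier in electronic energy above the separated molecules at ωB97M-V/def2-TZVP//B3LYP-D3(BJ)/def2-SVP in the gas phase goes with the more negative charge on O3 at the transition state.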